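The bonds to be made and broken are read from the atom labels of the reaction as drawn: `CC[C:5]1=[CH:4][CH:3]=[CH:1]C1.N#C[C:8]#[CH:2]>>CC[C@:5]12C[C@H:1]([CH:3]=[CH:4]1)[CH:2]=[C:8]2C#N`.

As drawn, from left to right, this step is a Diels-Alder reaction with an alkyne as the dienophile.

Which bonds are at stake? Two bonds form, C5-C8 and C1-C2, and no bond breaks outright. Four further bonds change their order. C4-C3 rises to a double bond. C5-C4 drops to a single bond, and C3-C1 drops to a single bond. C8-C2, a triple bond in the alkyne, drops to a double bond.

What are the two molecules? The diene, `CC[C:5]1=[CH:4][CH:3]=[CH:1]C1`, is a five-membered carbon ring with two double bonds, C5-C4 and C3-C1, joined through C4-C3. Its remaining ring atom is a methylene carbon that lies between C1 and C5 and has none of the listed bond changes. The alkyne, `[CH:2]#[C:8]C#N`, is terminal: C2 bears a hydrogen, and C8 bears the cyano group.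

What sits at the reacting atoms? C5 carries the ethyl group and no hydrogen, whereas C1, C3 and C4 carry one hydrogen each. The new bond C5-C8 therefore joins the two substituted carbons, and the new bond C1-C2 joins two carbons that each bear a hydrogen.

What do the reacting atoms make at the saddle point? There C5, C4, C3, C1, C2 and C8 form a ring of six atoms.

What is new in the product? The product, `CC[C@:5]12[CH:4]=[CH:3][C@H:1]([CH:2]=[C:8]1C#N)C2`, is bicyclic: the ring methylene now bridges C5 and C1, which are also linked by the two-carbon units C4-C3 and C8-C2. C5 is a quaternary carbon bearing the ethyl group, C1 keeps its hydrogen, and both are stereocentres as drawn.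

On geometries from B3LYP-D3(BJ)/def2-SVP throughout: electronic energies in the gas phase, with barriers from the separated molecules.

The barrier of this step: 7.4 kcal/mol at B3LYP-D3(BJ)/def2-SVP; 10.3 kcal/mol at B3LYP-D3(BJ)/def2-TZVP; the move, +2.9 kcal/mol.

Eight of ten of the 78 steps of its class computed alike show a move between +1.6 kcal/mol and +3.1 kcal/mol, with a median of +2.5 kcal/mol: this step lies inside that span.

For a next step of this class computed alike: add the class's median to the barrier at B3LYP-D3(BJ)/def2-SVP and allow for 0.9 kcal/mol: so near the sum came to the barrier at B3LYP-D3(BJ)/def2-TZVP in eight of ten or more of these steps.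

For this step too the sum came within the allowance: 9.9 kcal/mol, 0.4 kcal/mol from its barrier at B3LYP-D3(BJ)/def2-TZVP.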